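What barrier and what reaction energy does the step `C=C[N:9]=[N+:8]=[N-:7].CCOC[C:5]#[CH:2]>>C=C[n:9]1[n:8][n:7][c:5](COCC)[cH:2]1` have at each of three levels of theory?

Two bonds have to be made, N9-C2 and N7-C5, and the drawing shows no bond that breaks outright. N9 is the azide nitrogen that carries the vinyl group, and N7 is the terminal nitrogen of the azide. C2 is the alkyne carbon that carries hydrogen, and C5 is the alkyne carbon that carries the ethoxymethyl chain. The new bonds therefore join the vinyl-bearing nitrogen to the hydrogen-bearing carbon, and the terminal nitrogen to the chain-bearing carbon. The azide chain of `C=CN=[N+]=[N-]` and the triple bond of `C#CCOCC` end up in the five-membered ring of `C=Cn1cc(COCC)nn1`, which holds three nitrogen atoms and two carbon atoms.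

As drawn, from left to right, this step is a 1,3-dipolar cycloaddition of an azide to an alkyne.

The saddle point and the minima on both sides were optimised at B3LYP-D3(BJ)/def2-SVP, and every other level here is a single point on those structures. How high is the barrier at the level of the optimisation, and what is the reaction energy? What do M06-2X/6-311+G(d,p) and ωB97X-D/def2-SVP give for the same two quantities, and how far does each barrier lie from the first one?

The setting, unless another is named: electronic energy, B3LYP-D3(BJ)/def2-SVP, the gas phase, with a barrier measured from the separated molecules. The step has to pass a barrier of 13.8 kcal/mol above the separated molecules, in electronic energy at B3LYP-D3(BJ)/def2-SVP in the gas phase. From one side of the step to the other, the calculation finds a reaction energy of -73.7 kcal/mol between the separate, relaxed molecules of the two sides, in electronic energy at B3LYP-D3(BJ)/def2-SVP in the gas phase.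

A single point on the same saddle point gives a barrier of 20.4 kcal/mol above the separated molecules, in electronic energy at M06-2X/6-311+G(d,p)//B3LYP-D3(BJ)/def2-SVP in the gas phase. For the two sides of the step there is a reaction energy of -73.1 kcal/mol between the separate, relaxed molecules of the two sides, in electronic energy at M06-2X/6-311+G(d,p)//B3LYP-D3(BJ)/def2-SVP in the gas phase. From B3LYP-D3(BJ)/def2-SVP to M06-2X/6-311+G(d,p)//B3LYP-D3(BJ)/def2-SVP the barrier, counted from the separated molecules, rises by 6.6 kcal/mol; both barriers are in electronic energy in the gas phase.

A further single point on the saddle point yields a barrier of 18.1 kcal/mol above the separated molecules, in electronic energy at ωB97X-D/def2-SVP//B3LYP-D3(BJ)/def2-SVP in the gas phase. The two sides of the step stand at a reaction energy of -80.2 kcal/mol between the separate, relaxed molecules of the two sides, in electronic energy at ωB97X-D/def2-SVP//B3LYP-D3(BJ)/def2-SVP in the gas phase. From B3LYP-D3(BJ)/def2-SVP to ωB97X-D/def2-SVP//B3LYP-D3(BJ)/def2-SVP the barrier, counted from the separated molecules, rises by 4.3 kcal/mol; both barriers are in electronic energy in the gas phase.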